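How high is the barrier of this step, and how long are the changing bonds at its transition state?

Let us begin with what the forecaster had in hand: the structures, the bonds that change, the level, the medium and the question. It had no number of the calculation. Here is the step as drawn: `C([C@]1(CC[C@@]2(C(C)=CCC[C@H]2[C@H]1C)C)C)[C@H:7]1C(C(OC)=C[C@:2]1(C(OC)=O)[O:9][C:6](C)=[O:1])=O>>C(OC)([C:2]1=[C:7](C[C@]2(CC[C@]3(C)C(=CCC[C@H]3[C@H]2C)C)C)C(C(=C1)OC)=O)=O.[O:9]=[C:6]([OH:1])C`

This is a loss of acetic acid from an acetate.

Read the left side first. Ring carbon C2 carries the ester group and, through O9, the acetate group, whose carbonyl oxygen is O1. Its ring neighbour C7 carries H7 and the long side chain, and C7 also stands next to the ring ketone. On the right, O1-H7 is a new bond, C2-O9 and C7-H7 are lost, C6-O1 has dropped to a single bond, and C2-C7 and O9-C6 have each risen to a double bond.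

The forecaster pictured O1 taking H7 from C7 in one concerted act, with C2-O9 breaking in that same act. It reasoned that a tertiary, allylic C2 should let go of O9 readily, with the methoxy group donating into the developing positive charge. The forecaster judged that the neighbouring ketone should activate H7. It argued that the ester group and the ketone should destabilize positive charge at C2. It judged the ring of the product to be the main penalty, and it expected some of that penalty to reach the transition state. The forecaster concluded on one figure for the barrier by weighing these effects. It reasoned that H7 should be acidic and that the departing acetate oxygen should be strongly basic. The forecaster expected the proton to stand roughly central between C7 and O1, and it guessed a length for each of these two bonds.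

Now for the calculation. OrbMol v2 (a neural network potential) gave the geometries and energies. The potential approximates ωB97M-V in def2-TZVPD. Electronic energies were corrected by a small network trained on similar steps at the potential's target DFT level. The measure is gas-phase free energy (low modes treated after Grimme, 298 K, 1 atm), from the starting minimum.

For this step the computation yields a barrier of 35.6 kcal/mol. The blind guess of 38.0 kcal/mol for the barrier came out 2.4 kcal/mol too high. Next comes a reaction energy of 3.9 kcal/mol, between the minima at either end, the products staying together as one complex. The barrier comes from one starting conformer.

Now the bonds, and a word on their measure: the Wiberg bond orders come from GFN2-xTB.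

Take the bond to the leaving oxygen. The reactant has C2-O9 measuring 1.43 Å at the reactant end of the path. The optimised saddle point has a C2-O9 distance of 2.30 Å in the transition state, with C2-O9 with a bond order of 0.15. Within the acetate group, the same structure has C6-O1 with a bond order of 1.40 and O9-C6 with a bond order of 1.51. In the ring it has C2-C7 with a bond order of 1.21.

The hydrogen comes next. Its bond to carbon in the reactant appears as a C7-H7 distance of 1.09 Å at the start of the path. The transition state has C7-H7 with a bond order of 0.49 in the transition structure and a C7-H7 distance of 1.27 Å at the saddle point. The guess of 1.32 Å for C7-H7 turned out 0.05 Å too long.

On the side of the acid, the product has O1-H7 at 0.98 Å at the end of the path. The transition state has O1-H7 with a bond order of 0.29 at the saddle and an O1-H7 distance of 1.41 Å at the saddle point. The forecast of 1.27 Å for O1-H7 turned out 0.14 Å too short. The correction enters the electronic energy only, and the thermal terms are the potential's own.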